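Start with what sits on the reacting atoms. Here is the dipole, `C/[N+:3]([CH2-:5])=[CH:1]/[C:4](C)=O`, and here is the alkene, `C/[CH:2]=[CH:8]/CO`. What do you see? In the dipole, N3 carries a methyl group and stands between two carbons: C1 holds an acetyl group and one hydrogen, while C5 is a bare methylene end. In the alkene, C2 carries a methyl group and C8 a hydroxymethyl group, with one hydrogen on each. The two ends of the dipole differ, the two ends of the alkene differ, and you can join them in two ways.

What are the two ways? In one, C1-C8 and C5-C2 form: `C/[N+:3]([CH2-:5])=[CH:1]/[C:4](C)=O.C/[CH:2]=[CH:8]/CO>>C[N:3]1[CH2:5][C@H:2](C)[C@@H:8](CO)[C@@H:1]1[C:4](C)=O`. In the other, C1-C2 and C5-C8 form: `C/[N+:3]([CH2-:5])=[CH:1]/[C:4](C)=O.C/[CH:2]=[CH:8]/CO>>C[N:3]1[CH2:5][C@H:8](CO)[C@@H:2](C)[C@H:1]1[C:4](C)=O`. Either way, two bonds form, and C2-C8 and C1-N3 each drop to a single bond. Each product, such as `CC(=O)[C@H]1[C@H](CO)[C@@H](C)CN1C`, is a five-membered ring holding one nitrogen.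

Each way comes in two shapes, and that gives four paths. Path 4 and path 3 take the C1-C8 route, while path 2 and path 1 take the C1-C2 route. Path 3 and path 1 are endo, path 4 and path 2 are exo, with the methyl group as the reference on the alkene, and in all four the acetyl carbonyl group is s-cis to the C1-N3 double bond.

Which barrier would be the smallest? The forecaster reasoned that the hydroxyl group could reach the acetyl oxygen on path 3 and path 1 alone. The forecaster expected that this contact would be strongest on path 3 and weaker on path 1. The forecaster argued that path 3 would have the lowest barrier and that path 1 would come second. Path 4 and path 2 would lose the contact. The forecaster judged that path 4 would come next with slight help from the hydroxymethyl group near C1 and that path 2 would gain nothing and have the highest barrier.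

The setting, unless another is named: electronic energy, ωB97M-V/def2-TZVP//B3LYP-D3(BJ)/def2-SVP, the gas phase, with a barrier measured from the separated molecules. As to the order of the four paths, the blind forecast that the barriers would rise in the order path 3, path 1, path 4 and path 2 does not hold: in rising order of the barrier in electronic energy above the separated molecules at ωB97M-V/def2-TZVP//B3LYP-D3(BJ)/def2-SVP in the gas phase: path 1, 2.9 kcal/mol; path 3, 4.6 kcal/mol; path 4, 6.1 kcal/mol, and path 2, 6.5 kcal/mol, about the same.

Now take the two endo paths side by side. Path 1 is favoured over path 3, of the paths computed. Between these two, the barrier in electronic energy above the separated molecules at ωB97M-V/def2-TZVP//B3LYP-D3(BJ)/def2-SVP in the gas phase of path 3 lies 1.7 kcal/mol above that of path 1. Across all four, the calculation has a range of 3.6 kcal/mol between the lowest and the highest value of the barrier in electronic energy above the separated molecules at ωB97M-V/def2-TZVP//B3LYP-D3(BJ)/def2-SVP in the gas phase in the series.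

Next, the geometry of each saddle point. On the C1-C2 route you meet two structures: C1-C2 at the transition state of path 1, 2.55 Å, is longer than C5-C8, 2.14 Å, and C5-C8 at the transition state of path 2, 2.07 Å, is shorter than C1-C2, 2.72 Å. The C1-C8 route also has two: C5-C2 at the transition state of path 3, 2.04 Å, is shorter than C1-C8, 2.72 Å, and C1-C8 at the transition state of path 4, 2.49 Å, is longer than C5-C2, 2.18 Å.

How far has each new bond come? The charges are IAO charges and the bond orders are of Wiberg's kind, in the IAO basis, at B3LYP-D3(BJ)/def2-SVP. C5-C8 is further along than C1-C2 at the transition state of path 1, and at the transition state of path 2, C5-C8 is further along than C1-C2. On the other route, C5-C2 is further along than C1-C8 at the transition state of path 3.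

Where do the saddle points stand between the reactants and the products? The transition state is early in all four paths.

Now the reaction energies. In rising order of the reaction energy in electronic energy between the separate, relaxed molecules of the two sides at ωB97M-V/def2-TZVP//B3LYP-D3(BJ)/def2-SVP in the gas phase: path 1, -59.3 kcal/mol, and path 3, -59.0 kcal/mol, about the same; path 4, -56.0 kcal/mol, and path 2, -55.5 kcal/mol, about the same. Does the reaction energy go along with the barrier here? Among the four paths, in every pair that differs in both, the lower barrier in electronic energy above the separated molecules at ωB97M-V/def2-TZVP//B3LYP-D3(BJ)/def2-SVP in the gas phase goes with the lower reaction energy between the separate, relaxed molecules of the two sides; in one further pair the barrier differs though the reaction energy does not.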